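`C/[N:8]=[CH:6]/[O:3][CH:2]=O>>C[N:8]([CH:6]=[O:3])[CH:2]=O`

`COc1ccccc1[C:2](=O)[O:3]/[CH:6]=[N:8]/C>>COc1ccccc1[C:2](=O)[N:8](C)[CH:6]=[O:3]`

The two reactions drawn here belong to one class: read from left to right, each is a Mumm rearrangement.

The hydrogen member and the 2-methoxyphenyl member share the same reacting core: a methyl group on N8, a double bond from N8 to C6, a single hydrogen on C6, and O3 linking C6 to the carbonyl carbon C2. In both, the carbonyl group at C2 keeps its own oxygen and changes its point of attachment. The N8-C2 bond forms and the O3-C2 bond breaks. C6-O3 rises to a double bond and C6-N8 drops to a single bond. The one change between the two molecules is the group on C2. In the hydrogen member, C2 carries a hydrogen, which makes the group on O3 a formyl group. In the 2-methoxyphenyl member, C2 carries a benzene ring, with a methoxy group on the ring carbon next to the one bonded to C2. This group sits directly on C2, an atom that gains one bond and loses another. Each product has three groups on N8: the methyl group, a formyl group made of C6 and O3, and the carbonyl group at C2. In the hydrogen member, that last group is a second formyl group; in the 2-methoxyphenyl member, it still bears the ring.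

Each structure is the one optimised at B3LYP-D3(BJ)/def2-SVP, whatever the level of its energy; at 1.0 kcal/mol or less a gap counts as too close to call; every barrier below is an electronic energy in the gas phase; the zero of both barriers is the reactant at its lowest located minimum.

For the hydrogen member the barrier at B3LYP-D3(BJ)/def2-SVP is 22.8 kcal/mol, for the 2-methoxyphenyl member it is 24.1 kcal/mol, a gap of 1.3 kcal/mol with the hydrogen member as the lower.

The hydrogen member's barrier stands at 22.0 kcal/mol and the 2-methoxyphenyl member's at 23.6 kcal/mol at B3LYP-D3(BJ)/def2-TZVP, a gap of 1.6 kcal/mol with the hydrogen member as the lower.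

Between B3LYP-D3(BJ)/def2-SVP and B3LYP-D3(BJ)/def2-TZVP the two barriers move by -0.8 kcal/mol (the hydrogen member) and -0.5 kcal/mol (the 2-methoxyphenyl member); the gap, the 2-methoxyphenyl member's barrier less the hydrogen member's, goes from +1.3 kcal/mol to +1.6 kcal/mol: a move of 0.3 kcal/mol.

Taking the counted pairs of the class together, 136 pairs of 109 reactions, a barrier's move has a median size of 0.5 kcal/mol, a gap's move one of 0.2 kcal/mol, and eight of ten gaps move by no more than 0.4 kcal/mol; counted over the 70 pairs whose gap is called at B3LYP-D3(BJ)/def2-SVP: the same order at B3LYP-D3(BJ)/def2-TZVP in 67, the other order in none, too close to call in 3; this pair is one of those counted.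

Where a further pair of the class comes in, the estimate of the gap at B3LYP-D3(BJ)/def2-TZVP is the gap at B3LYP-D3(BJ)/def2-SVP, to within 0.4 kcal/mol in eight cases of ten; against a gap's 0.2 kcal/mol, a barrier's own median move is 0.5 kcal/mol: twice as much or more; how true either level is lies outside these numbers.

With 0.3 kcal/mol, the move of this pair's gap lies within the allowance of 0.4 kcal/mol; and the order stands: the lower barrier is the hydrogen member's at B3LYP-D3(BJ)/def2-SVP and at B3LYP-D3(BJ)/def2-TZVP.

How often such an estimate holds was counted on some computed cases of the class; for further cases it may hold less often.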